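`CC(C)[S:4][O:8][CH2:1][C:9]#[C:7]C1CCC1`

Five reacting atoms, S4, O8, C1, C9 and C7, form the ring in which the bonds change in `CC(C)[S:4][O:8][CH2:1][C:9]#[C:7]C1CCC1>>CC(C)[S@:4](=[O:8])[C:7](C1CCC1)=[C:9]=[CH2:1]`. On the left side, S4 carries the isopropyl group and is singly bonded to O8. O8 is joined to the methylene carbon C1, C1 is joined to C9, and C9 is triply bonded to C7, which bears the cyclobutyl group. On the right side, S4 is bonded to the isopropyl group, to O8 and to C7, and the sulfur is drawn as a stereocentre. The carbons C7, C9 and C1 now make a chain of two cumulated double bonds. So C7-S4 forms and C1-O8 breaks. O8-S4 rises to a double bond, C9-C1 gains double-bond character, and C7-C9, triple on the left, is drawn double on the right. As drawn, from left to right, this step is a [2,3]-sigmatropic rearrangement of a propargylic sulfenate to an allenyl sulfoxide.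

Quoting the barrier of this saddle point opens several questions. How high does it stand? From which minimum is the height counted? Does the figure stay where it is when the geometries are kept and the level of theory is changed? Each of these has to be settled before any number can carry the name barrier.

The level is ωB97M-V/def2-TZVP//B3LYP-D3(BJ)/def2-SVP in the gas phase, the energies are given in electronic energy and a barrier is counted from the reactant at its lowest located minimum, unless something else is named. With that convention in place, the step has a barrier of 24.3 kcal/mol at ωB97M-V/def2-TZVP//B3LYP-D3(BJ)/def2-SVP in the gas phase, in electronic energy, above the reactant at its lowest located minimum.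

The starting point of the count comes next. The minimum that the path itself reaches on the reactant side is a starting point of its own. From there the same saddle point carries a barrier of 23.6 kcal/mol at ωB97M-V/def2-TZVP//B3LYP-D3(BJ)/def2-SVP in the gas phase, in electronic energy, above the minimum at the reactant end of the path.

Now the level of theory, with the structures held as they are. The barrier in electronic energy above the reactant at its lowest located minimum in the gas phase, always with the saddle point and the minima on both sides as optimised at B3LYP-D3(BJ)/def2-SVP, comes to 22.6 kcal/mol at B3LYP-D3(BJ)/def2-SVP, 26.3 kcal/mol at M06-2X/def2-TZVP, 29.3 kcal/mol at ωB97X-D/def2-SVP, 24.4 kcal/mol at ωB97X-D/def2-TZVP and 24.3 kcal/mol at ωB97M-V/def2-TZVP. Each of these figures can also be read as a shift against the level that supplied the geometries. Taking the levels in turn, in electronic energy in the gas phase, the change from B3LYP-D3(BJ)/def2-SVP to M06-2X/def2-TZVP//B3LYP-D3(BJ)/def2-SVP raises the barrier, counted from the reactant at its lowest located minimum, by 3.7 kcal/mol. Next, in electronic energy in the gas phase, the change from B3LYP-D3(BJ)/def2-SVP to ωB97X-D/def2-SVP//B3LYP-D3(BJ)/def2-SVP raises the barrier, counted from the reactant at its lowest located minimum, by 6.7 kcal/mol. The last of the series is this: in electronic energy in the gas phase, the change from B3LYP-D3(BJ)/def2-SVP to ωB97X-D/def2-TZVP//B3LYP-D3(BJ)/def2-SVP raises the barrier, counted from the reactant at its lowest located minimum, by 1.8 kcal/mol.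

Where does the step lead? The path ends with a 5.8 kcal/mol reaction energy at B3LYP-D3(BJ)/def2-SVP in the gas phase, in electronic energy, between the minima at the two ends of the path. It also ends with a -2.2 kcal/mol reaction energy at ωB97M-V/def2-TZVP//B3LYP-D3(BJ)/def2-SVP in the gas phase, in electronic energy, between the minima at the two ends of the path.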